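A: Start from the drawing, `C[c:1]1[n:4][n:8][n:7][n:3]1O`. It is a ring of five atoms, one carbon and four nitrogens. C1 carries a methyl group, and N3, next to it, carries a hydroxyl group. N4, N8 and N7 bear no substituent.

B: And the products?

A: `C[C:1]#[N:4]` and `[N-:8]=[N+:7]=[N:3]O`. The first keeps C1 and N4 with the methyl group, the second keeps N3, N7 and N8 with the hydroxyl group. So N3-C1 breaks and N8-N4 breaks. In the drawing C1-N4 ends as a triple bond.

B: What would one expect from the structures alone?

A: A forecaster who saw only the structures expected the ring to fall apart in a single stage. It reasoned that no open-chain species of similar energy could offer a resting point between ring and fragments.

B: And the position of the crest?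

A: The forecaster reasoned that the ring gives up its special stabilisation and that the step should therefore cost energy overall. It expected both breaking bonds to be stretched considerably at the top, so the transition state should be late.

B: Did it rank the two bonds?

A: The forecaster judged the nitrogen-nitrogen bond to be the weaker of the two. It expected N8-N4 to change before N3-C1. For the barrier it guessed a value that it thought usual for opening such a ring, and it thought the hydroxyl group should trim that only slightly.

B: Then the conventions, before any number.

A: For the energies, what follows is electronic energy at B3LYP-D3(BJ)/def2-SVP in the gas phase wherever nothing else is named, with each barrier counted from the minimum at the reactant end of the path. For the bonds, by bond order is meant the Wiberg bond order in the IAO basis, by charge the IAO charge.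

B: Where do the two ring bonds stand at the top of the path?

A: In the calculation, at 64% of the stretch of the path in which the bonds change the electronic energy at B3LYP-D3(BJ)/def2-SVP in the gas phase is 48.5 kcal/mol above the minimum at the reactant end of the path, with N3-C1 at 1.95 Å (bond order 0.38), N8-N4 at 2.11 Å (0.35).

B: So that is the saddle point. How does it sit on the path?

A: The blind forecast that the transition state would be late holds: judged by how far the bond changes have come, the transition state is late.

B: And the height itself?

A: The climb comes out as a 48.5 kcal/mol barrier in electronic energy above the minimum at the reactant end of the path at B3LYP-D3(BJ)/def2-SVP in the gas phase. A single point on the same geometry gives a 53.6 kcal/mol barrier in electronic energy above the minimum at the reactant end of the path at ωB97M-V/def2-TZVP//B3LYP-D3(BJ)/def2-SVP in the gas phase.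

B: Against the estimate?

A: On the height, the blind forecast of 40.0 kcal/mol for the barrier in electronic energy above the minimum at the reactant end of the path at B3LYP-D3(BJ)/def2-SVP in the gas phase lies 8.5 kcal/mol under the calculated value.

B: Now look beyond the crest, where the two fragments are almost separate. What remains of the two bonds?

A: Near the product end, at 97% of the stretch of the path in which the bonds change the electronic energy at B3LYP-D3(BJ)/def2-SVP in the gas phase is 39.1 kcal/mol above the minimum at the reactant end of the path, with N3-C1 at 2.35 Å (bond order 0.09), N8-N4 at 2.44 Å (0.07).

B: Is there any stop on the way?

A: Regarding the shape of the path, the blind forecast that the path would run in one stage holds: the path runs in one stage.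

B: Which leaves the sequence of the two bonds.

A: As to the sequence, the forecast that N8-N4 would change before N3-C1 along the path stays open: the calculation does not settle it.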